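The reactant `C[C:8]1(N)[C:9](=O)[C:3]2(N)[CH2:6][C:1]12O` is a four-membered ring joined to a three-membered ring along the C1-C3 bond. C8 carries a methyl group and an amino group, C9 is the ketone carbon, C3 carries a second amino group, C1 carries the hydroxyl group, and C6 is the methylene corner of the small ring. The product `C/[C:8](N)=[C:1](\O)[C:9](=O)[C:3](N)=[CH2:6]` is an open chain.

Which bonds have to change to get from one to the other? C1-C3 breaks and C1-C6 breaks, and so the small ring is gone. C9-C8 breaks, while C1-C9 forms, which moves the ketone carbon from C8 over to C1. In the drawn product C1-C8 rises to a double bond, and C3-C6 rises to a double bond.

How high is the saddle point of this one step, and what does the step give back at its far end? An energy needs its frame, and the frame is this: what follows is electronic energy at B3LYP-D3(BJ)/def2-SVP in the gas phase wherever nothing else is named, with each barrier counted from the minimum at the reactant end of the path. On the geometry's own level the search ends with a barrier of 70.2 kcal/mol in electronic energy above the minimum at the reactant end of the path at B3LYP-D3(BJ)/def2-SVP in the gas phase. The open chain comes with a -28.6 kcal/mol reaction energy in electronic energy between the minima at the two ends of the path at B3LYP-D3(BJ)/def2-SVP in the gas phase.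

What does the number become when the same structures are taken through the neighbouring level? A single point returns a barrier of 70.4 kcal/mol in electronic energy above the minimum at the reactant end of the path at B3LYP/def2-SVP//B3LYP-D3(BJ)/def2-SVP in the gas phase. Against the starting value, going from B3LYP-D3(BJ)/def2-SVP to B3LYP/def2-SVP//B3LYP-D3(BJ)/def2-SVP, in electronic energy in the gas phase, moves the barrier, counted from the minimum at the reactant end of the path, by 0.3 kcal/mol, which counts as about the same. For the two ends of the path this level has a -28.9 kcal/mol reaction energy in electronic energy between the minima at the two ends of the path at B3LYP/def2-SVP//B3LYP-D3(BJ)/def2-SVP in the gas phase.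

And with the remaining level on the same structures? Here the calculation finds a barrier of 76.2 kcal/mol in electronic energy above the minimum at the reactant end of the path at ωB97M-V/def2-TZVP//B3LYP-D3(BJ)/def2-SVP in the gas phase. The chain is reached with a -19.0 kcal/mol reaction energy in electronic energy between the minima at the two ends of the path at ωB97M-V/def2-TZVP//B3LYP-D3(BJ)/def2-SVP in the gas phase. As for the shift, going from B3LYP-D3(BJ)/def2-SVP to ωB97M-V/def2-TZVP//B3LYP-D3(BJ)/def2-SVP, in electronic energy in the gas phase, raises the barrier, counted from the minimum at the reactant end of the path, by 6.1 kcal/mol.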